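At the reactant end of the path, before any bond has started to change, the molecule is a cyclopentadiene that carries a methoxy group and a silyl group on neighbouring ring carbons. The reaction as drawn is `CO[C:1]1=[CH:8][CH:2]=[CH:6][C@H:4]1[SiH3:5]>>CO[C:1]1=[CH:4][C@H:6]([SiH3:5])[CH:2]=[CH:8]1`. The step drawn here, read from left to right, is a [1,5]-sigmatropic shift of a silyl group around a cyclopentadiene ring.

The reactant has a five-membered carbon ring with two drawn double bonds. Going round that ring from the methoxy-bearing atom, the atoms are C1, C8, C2, C6 and C4, and C4 is bonded back to C1. C1 carries the methoxy group through its oxygen and is doubly bonded to C8. C8 is singly bonded to C2, and C2 is doubly bonded to C6. C4 is the one ring atom with four single bonds: to C1, to C6, to Si5 and to a hydrogen. C8, C2 and C6 each carry one hydrogen.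

The silyl group travels from C4 to C6, its ring neighbour. The carbon that gives up the silicon thus bears a hydrogen and stands next to the methoxy-bearing C1. The carbon that receives the silicon also bears a hydrogen, and its other ring neighbour, C2, carries a hydrogen as well. One bond forms and one breaks: Si5-C6 forms and Si5-C4 breaks. The four remaining changes lie in the ring. C4-C1 rises to a double bond, and C2-C8 rises to a double bond. C6-C2 drops to a single bond, and C8-C1 drops to a single bond. The methoxy group stays on C1 from one end of the path to the other, and each ring carbon keeps its hydrogen.

The product again has a five-membered carbon ring with two drawn double bonds, and the silyl-bearing carbon is drawn with a defined configuration on each side of the reaction. In the product, C1 is doubly bonded to C4 and C2 is doubly bonded to C8. C6 is now the ring atom with four single bonds, to C4, to C2, to Si5 and to a hydrogen. The methoxy-bearing C1 is directly bonded to the silyl-bearing carbon in the reactant; in the product, C4 stands between these two atoms.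

At B3LYP-D3(BJ)/def2-SVP in the gas phase: electronic energies, counted from the minimum at the reactant end of the path; a bond's progress is the share made of its change in Wiberg bond order between the path's two ends. 17.0 kcal/mol is the barrier, +2.9 kcal/mol the reaction energy. At the saddle point Si5-C6 measures 2.12 Å (bond order 0.45) and Si5-C4 measures 2.14 Å (bond order 0.43). At the saddle point the two forming and breaking bonds have come 52% of their way on the mean; its class, 152 steps computed alike, has a median of 51%, with eight of ten from 49% to 54%: this step lies inside that span. Of these steps the half with a reaction energy of +1.4 kcal/mol or under has its saddle points at a median of 50%, the other half at 52%: in this class the bonds have come less far at the saddle points of the steps with the lower reaction energies; this step is of the half with the higher reaction energies. From class to class: of the 87 classes computed alike, the third whose median reaction energies are the most downhill (-107.9 kcal/mol to -31.5 kcal/mol) has its classes' saddle points at a median of 27%, the middle third 39%, the third at the uphill end (-9.5 kcal/mol to +39.7 kcal/mol) 51%; this step's class, at +1.4 kcal/mol, is of the last third; for related steps textbooks know this direction, the more downhill the earlier the saddle point, as the Hammond postulate. Eight of ten or more of the steps of this step's class keep within 3 points of its median; allow for as much on a next step of the class; less far the lower that next step's reaction energy.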